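Picture what the forecaster had on the desk: the two drawn structures, the list of bonds that change, and the question. What was missing? Every number of the calculation. You can take the same seat for a moment. The reactant is `[H]\N=[CH:6]/[C:9](=N/[H])[C:8](/O)=[CH:3]/C` and the product is `[H]/N=[CH:6]\[CH:3](C)[C:8](O)=[C:9]=N`. In the reactant C6, the carbon of an imine group, is bonded to C9, and C9 carries an imine nitrogen of its own. C9 is bonded to C8, which bears the hydroxyl group, and C8 is double-bonded to C3, which bears the methyl group. In the product C6 is bonded to C3. So C6-C3 forms and C9-C6 breaks. The double bond drawn between C8 and C3 in the reactant is drawn between C8 and C9 in the product. Count the reacting atoms and you find four, and they make up a ring of four atoms at the transition state.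

How did the forecaster go on from there? The forecaster pictured a carbon group shifting over three atoms, and it reasoned that such a shift is disfavoured by symmetry. It reasoned that the old carbon-carbon bond would be largely gone before the new one is well made, and that the barrier should be high for that reason. The forecaster argued that the reactant would be steadied by conjugation of its two imine units with the enol double bond, and that the product would give this up. It expected this to push the transition state toward the product side, so a late one, and to raise the barrier further. Both partial bonds were expected to be long, and the forming one was expected to be the shorter of the two because of that lateness.

Now to the calculation, geometry first. The saddle point shows C6-C3 at 1.93 Å and C9-C6 at 2.00 Å at the transition state. Before you hear how far each bond has changed, a word on terms: by bond order is meant the Wiberg bond order in the IAO basis, by charge the IAO charge, at B3LYP-D3(BJ)/def2-SVP on the data set's geometries. For the new bond the calculation gives a bond order of 0.47 for C6-C3 at the transition state, and for the old one a bond order of 0.38 for C9-C6. On each bond's share of its change: C6-C3 has made 49% of its change in bond order, and C9-C6 has made 63% of its change in bond order. On the pair as a whole: the two forming and breaking bonds have made 56% of their change in bond order on average. The calculation also gives a synchronicity of 0.87 at the transition state.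

And the energies? A convention comes with them: energies are given in electronic energy at B3LYP-D3/TZVP in the gas phase, unless something else is named, and a barrier is counted from the reactant as the data set optimised it on its own. The saddle point and the energies, at B3LYP-D3/TZVP, come from the RGD1 data set, which assigned the saddle point to this reaction with a trained classifier and reports no path followed from it at a DFT level; ours, on the data set's geometries, are the bond orders and charges, at B3LYP-D3(BJ)/def2-SVP. For the forward direction the calculation gives an 89.0 kcal/mol barrier in electronic energy at B3LYP-D3/TZVP in the gas phase (above the reactant as the data set optimised it on its own). Between the two sides it gives a reaction energy in electronic energy at B3LYP-D3/TZVP in the gas phase (between the molecules of the two sides, each as the data set optimised it on its own) that comes to 19.5 kcal/mol. For the way back it gives a reverse barrier in electronic energy at B3LYP-D3/TZVP in the gas phase (above the product as the data set optimised it on its own) that comes to 69.5 kcal/mol.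

Now you can go through the items one at a time. On the new bond: the blind forecast of 2.10 Å for C6-C3 at the transition state was 0.17 Å too long. On the old bond: the forecast of 2.20 Å for C9-C6 was 0.20 Å too long. On the place of the transition state: the blind forecast that the transition state would be late does not hold: the transition state is central. On the barrier: the blind forecast of 52.0 kcal/mol for the barrier in electronic energy at B3LYP-D3/TZVP in the gas phase (above the reactant as the data set optimised it on its own) was 37.0 kcal/mol too low.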